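`CC(=O)[N-:4]/[N+:5](C)=[N:8]/C.FC(F)(F)[C:7]#[CH:2]`

The forecaster pictured a three-nitrogen dipole with the negative charge on the acetylated N4, the positive charge on the central methylated N5 and an imine terminus at N8. The step drawn here, read from left to right, is a 1,3-dipolar cycloaddition of an azimine to an alkyne. Partner A is `C/[N:8]=[N+:5](\C)[N-:4]C(C)=O`, which bears N4, N5 and N8, and partner B is `[CH:2]#[C:7]C(F)(F)F`, which bears C2 and C7. In the first structure the acetyl group stands on N4, and N5 and N8 each carry a methyl group. In the second structure the trifluoromethyl group stands on C7, and C2 carries the hydrogen. N8-C2 and N4-C7 are the two new bonds, and the ring they close holds N4, N5, N8, C2 and C7.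

The forecaster reasoned that the acetyl group would pull charge away from N4 and make it a weaker nucleophile. It reasoned that the trifluoromethyl group would leave the alkyne poor in electrons and make the terminal C2 the more electrophilic carbon. The forecaster judged the lone pair on N8 to be the more available one, and it thought the methyl group on N8 small. The forecaster expected N8-C2 to be the shorter forming bond at the transition state, since it would join the more nucleophilic terminus of the dipole to the alkyne carbon that lacks the trifluoromethyl group. N4-C7 was expected to be the longer one, since it would join an acylated nitrogen to the carbon bearing that group. The forecaster argued that the complementary polarisation of the partners would ease the barrier, while the acetyl group on N4 would hold it up. The forecaster concluded that the transition state would be early, since the forming bonds would still be long and the alkyne would only be starting to bend.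

The path has a single stage. How long are the forming bonds at the saddle point? The optimised structure has N8-C2 at 2.07 Å at the transition state, and the forecast of 2.15 Å for N8-C2 came out 0.08 Å too long, which counts as a hit. At the other end of the dipole the same structure has N4-C7 at 2.30 Å. The forecast of 2.35 Å for N4-C7 came out 0.05 Å too long, which counts as a hit. The closed ring has N8-C2 at 1.40 Å at the product end of the path and N4-C7 at 1.43 Å.

How much of the bonding change has taken place at the saddle point? The charges are IAO charges and the bond orders are of Wiberg's kind, in the IAO basis, at B3LYP-D3(BJ)/def2-SVP. The new bonds appear with an N8-C2 bond order of 0.36 at the transition state and an N4-C7 bond order of 0.25. Along the nitrogen chain and in the alkyne unit the values are an N8-N5 bond order of 1.35, an N5-N4 bond order of 1.29 and a C2-C7 bond order of 2.49. Measured against the ring, N8-C2 has covered 32% of the way to its product bond order, and N4-C7 has covered 24% of the way to its product bond order. The two forming bonds have made 28% of their change in bond order on average. The blind forecast that the transition state would be early holds: the transition state is early.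

Which way does electron density move between the two molecules? Of the two frontier pairings, the gap from the HOMO of partner B to the LUMO of partner A at B3LYP-D3(BJ)/def2-SVP, 7.1 eV, is larger than the gap from the HOMO of partner A to the LUMO of partner B at B3LYP-D3(BJ)/def2-SVP, 5.8 eV. At the saddle point, partner A has given up 0.12 e of charge at the transition state, and partner B has taken up 0.12 e of charge at the transition state.

The energy of the saddle point can be split into the cost of deforming each molecule and the interaction between the deformed molecules. For the energetics, energies are given in free energy (harmonic, 1 atm) at ωB97M-V/def2-TZVP//B3LYP-D3(BJ)/def2-SVP in the gas phase, unless something else is named, and a barrier is counted from the complex of the two partners. In that split, the 8.5 kcal/mol of electronic energy to distort partner A, the 11.8 kcal/mol of electronic energy to distort partner B and the electronic interaction energy of -16.9 kcal/mol between them add up to the barrier of 3.4 kcal/mol in electronic energy above the separated molecules at B3LYP-D3(BJ)/def2-SVP in the gas phase. The whole step comes with a -49.4 kcal/mol reaction energy in free energy (harmonic, 1 atm) between the minima at the two ends of the path at ωB97M-V/def2-TZVP//B3LYP-D3(BJ)/def2-SVP in the gas phase. The climb to the saddle point comes out as a 19.3 kcal/mol barrier in free energy (harmonic, 1 atm) above the complex of the two partners at ωB97M-V/def2-TZVP//B3LYP-D3(BJ)/def2-SVP in the gas phase. The blind forecast of 21.0 kcal/mol for the barrier in free energy (harmonic, 1 atm) above the complex of the two partners at ωB97M-V/def2-TZVP//B3LYP-D3(BJ)/def2-SVP in the gas phase came out 1.7 kcal/mol too high, which counts as a hit.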